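`[H]/N=[CH:8]\[CH:7]=C.O[OH:6]`

What can be read off the structures? One reactant is common to both reactions: `[H]/N=[CH:8]\[CH:7]=C`, in which the imine carbon C8 is bonded to the vinyl carbon C7. The other reactant brings an oxygen, O6, that bears the hydrogen H6. In the hydroxy member it is `O[OH:6]`, in the methyl member `C[OH:6]`.

Which bonds change? C7-H6 forms and C8-O6 forms, while O6-H6 breaks and C8-C7 breaks. The four reacting atoms make up a ring of four at the transition state. The products are `C=C` and an imine that carries O6 on C8, `[H]/N=C\OO` or `[H]/N=C\OC`.

Where does the one change sit? The varied group stands on O6 itself, an atom that gives up one bond and takes on another.

What would one expect from that? The forecaster reasoned that a neighbouring oxygen should weaken the bond from O6 to H6, so that breaking it would cost less at the transition state. It reasoned that the lone pairs of O6 would be pushed up in energy by those of the adjacent oxygen, so that O6 should attack C8 more readily. The forecaster thought that the methyl member would gain more on the product side, and that this should take back some of the advantage. The forecaster judged that bond breaking and hydrogen transfer would weigh most, and it expected the hydroxy member to have the lower barrier by a moderate gap.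

How are the energies counted? Throughout, energies are given in electronic energy at B3LYP-D3/TZVP in the gas phase, unless something else is named, and a barrier is counted from the separate reactants, each as the data set optimised it on its own. The energies are the RGD1 data set's own, at B3LYP-D3/TZVP; the set assigned each saddle point to its reaction with a trained classifier and reports no path followed from any of them at a DFT level; bond orders and charges are ours, at B3LYP-D3(BJ)/def2-SVP on the data set's geometries.

What does the change do to the barrier? The calculation gives this result: the barrier in electronic energy at B3LYP-D3/TZVP in the gas phase (above the separate reactants, each as the data set optimised it on its own) of the hydroxy member lies 4.8 kcal/mol below that of the methyl member. On which member comes out where: the blind forecast that the hydroxy member would have the lower barrier holds: the barrier in electronic energy at B3LYP-D3/TZVP in the gas phase (above the separate reactants, each as the data set optimised it on its own) for the methyl member, 76.0 kcal/mol, is higher than that for the hydroxy member, 71.2 kcal/mol. On the size of the gap: the blind forecast of 3.0 kcal/mol for the gap by which the hydroxy member would lie below the other, both barriers taken in electronic energy at B3LYP-D3/TZVP in the gas phase (above the separate reactants, each as the data set optimised it on its own), came out 1.8 kcal/mol too small, which counts as a hit.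

What do the two steps give at the product side? Here the reaction energy in electronic energy at B3LYP-D3/TZVP in the gas phase (between the molecules of the two sides, each as the data set optimised it on its own) for the methyl member, -1.1 kcal/mol, and that for the hydroxy member, -1.0 kcal/mol, are about the same.

How is bond change counted at the saddle point? For what comes next, the bond orders are of Wiberg's kind, in the IAO basis and the charges are IAO charges, at B3LYP-D3(BJ)/def2-SVP on the data set's geometries. On its position, the transition state is central in both members.

What of the bond that O6 gives up? For O6-H6 the calculation finds that the share of its change in bond order that O6-H6 has made at the transition state of the hydroxy member, 68%, is larger than that at the transition state of the methyl member, 62%.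

What of the bond that O6 takes on? For the bond to C8, the share of its change in bond order that C8-O6 has made at the transition state of the hydroxy member, 36%, is smaller than the share of its change in bond order that O6-C8 has made at the transition state of the methyl member, 44%.

And the hydrogen at its new carbon? There the share of its change in bond order that H6-C7 has made at the transition state of the methyl member, 49%, is smaller than the share of its change in bond order that C7-H6 has made at the transition state of the hydroxy member, 55%.

How do the bonds of the hydroxy member stand to one another? In that one picture, at the transition state of the hydroxy member, C8-O6 is less advanced than O6-H6, and at the transition state of the hydroxy member, C8-C7 is further along than C8-O6. Also, C8-C7 and C7-H6 are about equally far along at the transition state of the hydroxy member.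

What charge does O6 carry? The calculation finds that the charge on O6 at the transition state of the methyl member, -0.49 e, is more negative than that at the transition state of the hydroxy member, -0.38 e.

What is left of the ring? For the remaining quantities, the two members are about the same in the share of its change in bond order that C8-C7 has made, the charge on H6, the charge on C8 and the charge on C7, all at the transition state.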